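In `C=[C:9]=[O:3].C[CH:4]=[C:5]=O>>C=[C:9]1[O:3][C:5](=O)[C@@H:4]1C`, the bonds to be made are C4-C9 and C5-O3, and the bonds to be reduced in order are C4-C5 and C9-O3. As drawn, from left to right, this step is a [2+2] cycloaddition of two ketenes to a 4-alkylidene beta-lactone (the diketene type). The molecule `C=[C:9]=[O:3]` is the unsubstituted ketene: a methylene carbon is doubly bonded to C9, and C9 is doubly bonded to O3. C9 carries two double bonds and no hydrogen, and O3 stands at the end of the chain. The molecule `C[CH:4]=[C:5]=O` has the same unit of two double bonds meeting at one carbon, here C5, which is doubly bonded to C4 on one side and to an unlabelled oxygen on the other. C4 bears one hydrogen and one methyl group, and C5 bears no hydrogen. Two of the labelled atoms come from each ketene: C9 and O3 from the unsubstituted one, C4 and C5 from the methyl-bearing one. Both new bonds run between the partners: C4-C9 joins carbon to carbon, and C5-O3 joins the central carbon of one ketene to the oxygen of the other. No bond breaks outright in the drawing. C9-O3 drops to a single bond, and C4-C5 drops to a single bond. The methylene double bond on C9 and the double bond from C5 to the unlabelled oxygen stand on both sides of the arrow. What is new in `C=[C:9]1[O:3][C:5](=O)[C@@H:4]1C` is a four-membered ring of C9, O3, C5 and C4, in which C5 is a carbonyl carbon, C9 holds the methylene group outside the ring, and C4 is a stereocentre with the configuration as drawn. Both barriers count from the separated molecules, at B3LYP-D3(BJ)/def2-SVP in the gas phase, with geometries and harmonic frequencies of that level; in this class two molecules meet at the saddle point. Added here is the change in zero-point energy, the energy that a molecule's vibrations keep even at absolute zero. A correction of +2.3 kcal/mol leads from 19.1 kcal/mol in electronic energy to 21.4 kcal/mol with zero-point energy. Four in five of 272 counted reactions of the class show a correction from +0.8 kcal/mol to +1.9 kcal/mol, median +1.3 kcal/mol. Adding 1.3 kcal/mol to the electronic barrier of each of these reactions gave the one with zero-point energy to within 0.6 kcal/mol in at least four cases in five: the margin to keep. This reaction's own sum, 20.4 kcal/mol, misses the computed 21.4 kcal/mol by 1.0 kcal/mol: outside the margin.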